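`C/C(Br)=[C:1]1\[CH2:5][C:3](=O)[O:6]1`

C1 of `C/C(Br)=[C:1]1\[CH2:5][C:3](=O)[O:6]1` carries a double bond out of the ring to a carbon that bears bromine and a methyl group. Its other neighbours are the ring oxygen O6 and the methylene carbon C5. C3 is the carbonyl carbon, joined to both C5 and O6. The molecule is a cyclic ester with four ring atoms, and the carbon bearing the bromine stands outside that ring. In the reaction the ring comes apart into two small molecules: C5-C1 breaks and C3-O6 breaks, in the same step. On one side O6-C1 rises to a double bond, and C1 now has double bonds to O6 and to the outer carbon in the ketene `CC(Br)=[C:1]=[O:6]`. On the other side C5-C3 rises to a double bond, and C3 now has double bonds to C5 and to its carbonyl oxygen in the parent ketene `O=[C:3]=[CH2:5]`, with C5 as its methylene end.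

A card (a summary in numbers, counted over reactions of one class) of this reaction's class rests on 54 reactions that we have computed ourselves; each is, as drawn, a [2+2] cycloreversion of a 4-alkylidene beta-lactone to two ketenes; these reactions all start from a beta-lactone with no group at position 3 and an exocyclic double bond at position 4 whose outer carbon bears either one group or methyl and a second group, a 4-isopropylidene beta-lactone with one group at position 3, or a 4-methylene beta-lactone with methyl and a second group at position 3. The level is ωB97M-V/def2-TZVP//B3LYP-D3(BJ)/def2-SVP in the gas phase, the energies are electronic, and a barrier counts from the minimum at the reactant end of the path. Eight of ten barriers of the card lie between 45.1 kcal/mol and 54.1 kcal/mol; the median is 49.7 kcal/mol. For a member left out, the estimate by the others' median lies 2.6 kcal/mol from its calculated barrier on the mean; it comes within two kcal/mol for 52% of the members. Estimated from the other members alone, this reaction's barrier is 49.6 kcal/mol. This reaction's calculated barrier is 51.4 kcal/mol. This reaction's barrier falls inside the span of eight of ten of the card's barriers. The estimate missed by 1.8 kcal/mol, too low; that is smaller than the card's mean error of 2.6 kcal/mol. At the saddle point, the card has C5-C1 between 1.61 Å and 1.77 Å in eight of ten reactions and estimates 1.65 Å; calculated: 1.64 Å; the card has C3-O6 between 2.32 Å and 2.46 Å in eight of ten reactions and estimates 2.41 Å; calculated: 2.45 Å.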